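As drawn, `C=C/[CH:3]=[N+:1](/C)[CH2-:7].C[C:8]#[C:6]Br>>C=C[C@@H:3]1[N:1](C)[CH2:7][C:6](Br)=[C:8]1C` places a vinyl group on C3, a methyl group on N1 and two hydrogens on C7 of the ylide, and a methyl group on C8 and a bromine atom on C6 of the alkyne. The step drawn here, read from left to right, is a 1,3-dipolar cycloaddition of an azomethine ylide to an alkyne. The ylide `C=C/[CH:3]=[N+:1](\[CH2-:7])C` is built on the three-atom chain C3, N1, C7: C3 carries one hydrogen besides its vinyl group and is doubly bonded to N1, N1 bears a formal positive charge and a single bond to C7, and C7 bears a formal negative charge. The alkyne `C[C:8]#[C:6]Br` has C8 and C6 joined by a triple bond, and neither carbon carries a hydrogen. Two bonds form between the two molecules. C3-C8 links the vinyl-bearing end of the ylide to the methyl-bearing carbon of the alkyne, and C7-C6 links the methylene end to the bromine-bearing carbon. C3-N1 drops to a single bond, and C8-C6 drops from a triple to a double bond. The vinyl double bond and the methyl groups are drawn unchanged on both sides. The product `C=C[C@H:3]1[C:8](C)=[C:6](Br)[CH2:7][N:1]1C` holds a new five-membered ring of N1, C3, C8, C6 and C7 and no formal charge on any atom; C3 is now a stereocentre, and the ring's one double bond, C8-C6, carries the methyl group and the bromine atom. Electronic energies in the gas phase, barriers from the complex of the two partners; both levels on geometries from B3LYP-D3(BJ)/def2-SVP. The barriers here count from the complex to which the two molecules first bind: at B3LYP-D3(BJ)/def2-SVP it lies 6.9 kcal/mol below them, and from them the barrier would read -2.3 kcal/mol, a negative number. The depth of the complex is no sharp number here: in a double-zeta basis close partners borrow each other's basis functions, and that lowers both the complex and the transition state by a few kcal/mol against the separated molecules. This step's barrier reads 4.6 kcal/mol at B3LYP-D3(BJ)/def2-SVP and 5.6 kcal/mol at B3LYP-D3(BJ)/def2-TZVP, a move by +1.0 kcal/mol. Its class, 137 steps computed alike, has a median of +0.9 kcal/mol for that change, with eight of ten from +0.2 kcal/mol to +1.4 kcal/mol: this step lies inside that span. Add the class's median to a barrier at B3LYP-D3(BJ)/def2-SVP: in eight of ten or more of these steps the sum lay within 0.7 kcal/mol of the barrier at B3LYP-D3(BJ)/def2-TZVP; on a next step of the class allow for as much. For this step too the sum came within the allowance: 5.5 kcal/mol, 0.1 kcal/mol from its barrier at B3LYP-D3(BJ)/def2-TZVP; with nothing added the two barriers lie 1.0 kcal/mol apart; this step is one of the 137 steps counted.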